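A: Begin with the drawn structures: `O=S(c1nnc(s1)-c1cc(OC)c(OC)c(c1)OC)(=O)C[CH:1]=[CH2:9].c1cc([C:6]#[N+:5][O-:8])ccc1F>>c1c(-c2sc(S(C[C@@H:1]3[CH2:9][C:6](=[N:5][O:8]3)c3ccc(cc3)F)(=O)=O)nn2)cc(OC)c(OC)c1OC`. The substrate carries a terminal alkene, with C9 as its methylene end. C1 is joined to a methylene group, and that group is bonded to the sulfonyl group. The sulfonyl group is bonded to a thiadiazole ring, which bears a trimethoxyphenyl group. The fluorophenyl nitrile oxide brings the chain C6, N5 and O8, with the fluorophenyl ring on C6. On the product side C9-C6 forms and C1-O8 forms. The product holds a new five-membered ring with one nitrogen and one oxygen in it.

The drawing shows a cycloaddition of a nitrile oxide to a terminal alkene.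

B: What would somebody say who reads only these structures?

A: The forecaster was given the structures, the changing bonds, the method and what was asked, but no number. It reasoned that the sulfonyl group would act only inductively through the methylene group. It expected this to make the alkene slightly more receptive than a simple alkyl alkene. It thought the barrier would come down a little on that account.

B: Anything else on the barrier?

A: The forecaster judged that attraction between the large ring frameworks could lower the barrier further in the gas phase if they stacked or folded.

B: And the two new bonds?

A: The forecaster expected C9-C6 to be the shorter bond at the transition state. It reasoned that the substituted carbon C1 and the electronegative oxygen O8 would keep C1-O8 the longer one.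

B: Then to the calculation.

A: Both energies and geometries rest on OrbMol v2, which is a neural network potential. The potential was trained to match ωB97M-V/def2-TZVPD. Geometries and energies both include a correction from a small network trained on related steps at the potential's target DFT level. For the energies, numbers mean gas-phase electronic energy, measured from the separated molecules.

B: How high is the step?

A: The computation finds an activation barrier of 12.3 kcal/mol. The blind forecast of 10.0 kcal/mol for the barrier lies 2.3 kcal/mol under the calculated value. One initial conformer lies behind the barrier.

B: And how do the two sides compare?

A: They stand apart by an energy of reaction of -48.8 kcal/mol between the separate, relaxed molecules of both sides.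

B: What do the new bonds look like in the product?

A: The optimised product has C9-C6 of length 1.51 Å at the product end and C1-O8 measuring 1.43 Å at the path's end.

B: How far have the bonds changed at the transition state?

A: Bond orders (Wiberg) and charges were computed with GFN2-xTB. The two new bonds appear as C9-C6 with a bond order of 0.28 at the transition state and C1-O8 with a bond order of 0.22. Among the bonds present in the reactants stand C9-C1 with a bond order of 1.66, C6-N5 with a bond order of 2.08 and N5-O8 with a bond order of 1.36.

B: Now the distances in that same structure.

A: The computed geometry has C9-C6 at 2.14 Å in the transition state. The guess of 2.22 Å for C9-C6 is 0.08 Å longer than the calculated value. Next comes C1-O8 measuring 2.22 Å at the saddle point. The guess of 2.44 Å for C1-O8 is 0.22 Å longer than the calculated value.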